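`C[C:9](C)=[CH:5][CH:6](C)O.[O:1]=[CH2:8]`

How does formaldehyde end up as a three-membered ring on this alkene, and what does that step cost?

Begin with the groups. C9 carries two methyl groups and is double-bonded to C5. C5 bears one hydrogen and is joined to C6, and C6 carries a methyl group and a hydroxyl group. The partner is formaldehyde, with C8 double-bonded to O1. The reaction as drawn is `C[C:9](C)=[CH:5][CH:6](C)O.[O:1]=[CH2:8]>>C[C:9](C)([CH:5]1[O:1][CH2:8]1)[CH:6](C)O`. The right-hand side holds a three-membered ring of two carbons and one oxygen. Comparing the two sides, C5-C8 forms, C5-O1 forms, C9-C6 forms and C5-C6 breaks. So C6 moves from C5 to C9, and C5 ends up bonded to both O1 and C8.

What would one expect from these structures? The forecaster reasoned that C5 would attack the carbonyl carbon C8 as the one natural pairing of nucleophile and electrophile. It reasoned that this would build positive character on the dimethyl-substituted C9, and that this charge would then draw C6 across from C5. The forecaster expected O1 to close onto C5 last. The forecaster judged that the transition state would sit roughly midway between the two ends of the path. It expected the oxygen closure to lag into a separate phase, so that the path would run in two stages through one barrier. The forecaster assumed that the absence of any acid and the many bond changes in one transition state would add to the barrier.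

Now to the calculation. Unless something else is named, an energy here is an electronic energy at B3LYP-D3(BJ)/def2-SVP in the gas phase, and a barrier is counted from the complex of the two partners. By bond order is meant the Wiberg bond order in the IAO basis, by charge the IAO charge. Take C5 and its neighbours on the calculated path: 2% into the stretch of the path in which the bonds change, the electronic energy at B3LYP-D3(BJ)/def2-SVP in the gas phase stands at 40.6 kcal/mol above the complex of the two partners; C9-C6 is 2.45 Å long (bond order 0.01), C5-C8 is 2.23 Å long (0.18), C5-O1 is 2.79 Å long (0.03), C5-C6 is 1.53 Å long (0.98).

Where does the transition state lie? The transition state comes at 62% of the stretch of the path in which the bonds change. Around C5, at the transition state, C5-O1 is less advanced than C5-C8, and at the transition state, C5-C6 is less advanced than C5-C8. As for its position, the blind forecast that the transition state would be central holds: judged by how far the bond changes have come, the transition state is central. The calculation places at the top of the path a barrier in electronic energy above the complex of the two partners at B3LYP-D3(BJ)/def2-SVP in the gas phase that comes to 72.0 kcal/mol. A second calculation gives a barrier in electronic energy above the complex of the two partners at ωB97M-V/def2-TZVP//B3LYP-D3(BJ)/def2-SVP in the gas phase that comes to 70.9 kcal/mol. The blind forecast of 40.0 kcal/mol for the barrier in electronic energy above the complex of the two partners at B3LYP-D3(BJ)/def2-SVP in the gas phase was 32.0 kcal/mol too low.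

Do the bonds change together or one after the other? The blind forecast that the path would run in two stages does not hold: along the path the bonds change in one stage. Concerning C5-C8 and C5-O1, the forecast that C5-C8 would change before C5-O1 along the path holds: along the path C5-O1 lags behind C5-C8. For these two bonds, C5-C8 reaches half of its change at 24% of the stretch of the path in which the bonds change, and C5-O1 reaches half of its change at 75% of that stretch. With C6 in view, along the path C9-C6 lags behind C5-C8, and along the path C5-C6 lags behind C5-C8.

Next, watch C6 and O1: 74% into the stretch of the path in which the bonds change, the electronic energy at B3LYP-D3(BJ)/def2-SVP in the gas phase stands at 65.2 kcal/mol above the complex of the two partners; C9-C6 is 2.06 Å long (bond order 0.51), C5-C8 is 1.48 Å long (0.98), C5-O1 is 1.99 Å long (0.45), C5-C6 is 2.10 Å long (0.24).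

Mind that the point at 74% of that stretch is not the path's end: its energy stands 66.6 kcal/mol above the minimum at the product end of the path. The step as a whole comes to a reaction energy of -1.4 kcal/mol in electronic energy between the minima at the two ends of the path at B3LYP-D3(BJ)/def2-SVP in the gas phase.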